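Take the reaction as drawn, and look at what sits on its reacting atoms: `O=c1o[c:7](-c2ccccc2)[cH:9][cH:8][cH:1]1.CS[C:5]#[CH:4]>>CS[C:5]1=[CH:4][C@H:1]2C(=O)O[C@:7]1(c1ccccc1)[CH:9]=[CH:8]2`. As drawn, from left to right, this step is a Diels-Alder reaction of a 2-pyrone with an alkyne. What is the pyrone here? It is a six-membered ring of five carbons and one oxygen, with a carbonyl group on a carbon next to that ring oxygen. Which of its atoms react? C1 and C7, the two ends of the run C7, C9, C8, C1. You can see that C7 is bonded to the ring oxygen and carries a phenyl group. C1 carries a hydrogen and is bonded to the carbonyl carbon. C8 and C9, between them, carry one hydrogen each. And the alkyne? Its carbon-carbon triple bond is C4-C5. C5 carries a methylthio group, attached through sulfur, and C4 carries a hydrogen. Which end meets which? As drawn, C4 meets C1 and C5 meets C7, so the carbon with the methylthio group bonds to the carbon with the phenyl group. Two bonds form, C1-C4 and C7-C5. In the pyrone, drawn with alternating bonds, C1-C8 drops to a single bond, C9-C7 drops to a single bond, and C8-C9 rises to a double bond. C4-C5 drops from a triple to a double bond. What is new in the product? A six-membered carbon ring closes through C1, C4, C5, C7, C9 and C8, and the ring oxygen and the carbonyl carbon now bridge C1 and C7. C7 now bears the phenyl group and the ring oxygen on a saturated carbon, and C5 bears the methylthio group on the new double bond. Counted from the separated molecules: electronic energies, gas phase, geometries from B3LYP-D3(BJ)/def2-SVP throughout. From B3LYP/def2-SVP to B3LYP-D3(BJ)/def2-SVP this step's barrier goes from 27.5 kcal/mol to 15.8 kcal/mol: by -11.7 kcal/mol. For that change the class's median is -10.4 kcal/mol over 30 steps computed alike; eight of ten lie between -11.1 kcal/mol and -9.5 kcal/mol; this step lies under the lower end of that span. Add the class's median to a barrier at B3LYP/def2-SVP: in eight of ten or more of these steps the sum lay within 0.9 kcal/mol of the barrier at B3LYP-D3(BJ)/def2-SVP; on a next step of the class allow for as much. This step's own sum, 17.1 kcal/mol, misses its barrier at B3LYP-D3(BJ)/def2-SVP by 1.3 kcal/mol: more than the allowance; without the median added the miss is 11.7 kcal/mol; this step is one of the 30 steps counted.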